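Question: how does the computed barrier of the cycloaddition of `N#C[C:1]#[N+:7][O-:4]` to `O=[N+]([O-])/[CH:8]=[CH:2]/C1CC1` depend on the level at which the energy is evaluated?

Answer. Two bonds have to be made: C1-C2 forms between the carbon of the oxide and the alkene carbon that bears the cyclopropyl group, and O4-C8 forms between the oxide oxygen and the alkene carbon that bears the nitro group. As drawn, C1-N7 drops to a double bond and C2-C8 drops to a single bond. The labelled reaction is `N#C[C:1]#[N+:7][O-:4].O=[N+]([O-])/[CH:8]=[CH:2]/C1CC1>>N#C[C:1]1=[N:7][O:4][C@H:8]([N+](=O)[O-])[C@H:2]1C1CC1`. The product `N#C[C:1]1=[N:7][O:4][C@H:8]([N+](=O)[O-])[C@H:2]1C1CC1` holds a new ring made of C1, N7, O4, C8 and C2, with the cyano group still on C1. At the saddle point the reacting atoms form a ring of five atoms. The saddle point and the minima on both sides were optimised at B3LYP-D3(BJ)/def2-SVP, and each other level enters as a single point on those structures.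

What is open? How high is the barrier at the level of the geometries, what does each other level give for it, and by how much does each differ from the level of the geometries?

A convention comes before any energy: unless something else is named, an energy here is an electronic energy at B3LYP-D3(BJ)/def2-SVP in the gas phase, and a barrier is counted from the separated molecules. For the barriers, with the saddle point and the minima on both sides kept as optimised at B3LYP-D3(BJ)/def2-SVP, the barrier in electronic energy above the separated molecules in the gas phase comes to 11.8 kcal/mol at B3LYP-D3(BJ)/def2-SVP, 19.6 kcal/mol at B3LYP/def2-SVP, 9.9 kcal/mol at B3LYP-D3(BJ)/6-31G(d), 16.2 kcal/mol at M06-2X/6-311+G(d,p), 14.8 kcal/mol at ωB97M-V/def2-TZVP and 15.9 kcal/mol at ωB97X-D/6-311+G(d,p).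

The energy of reaction is a separate matter. The level of the geometries yields a reaction energy of -37.5 kcal/mol in electronic energy between the separate, relaxed molecules of the two sides at B3LYP-D3(BJ)/def2-SVP in the gas phase. Leaving the dispersion term out gives a reaction energy of -30.3 kcal/mol in electronic energy between the separate, relaxed molecules of the two sides at B3LYP/def2-SVP//B3LYP-D3(BJ)/def2-SVP in the gas phase. The other basis set with the same functional gives a reaction energy of -41.0 kcal/mol in electronic energy between the separate, relaxed molecules of the two sides at B3LYP-D3(BJ)/6-31G(d)//B3LYP-D3(BJ)/def2-SVP in the gas phase. Next stands a reaction energy of -46.7 kcal/mol in electronic energy between the separate, relaxed molecules of the two sides at M06-2X/6-311+G(d,p)//B3LYP-D3(BJ)/def2-SVP in the gas phase. Then comes a reaction energy of -48.9 kcal/mol in electronic energy between the separate, relaxed molecules of the two sides at ωB97M-V/def2-TZVP//B3LYP-D3(BJ)/def2-SVP in the gas phase. The remaining value is a reaction energy of -44.5 kcal/mol in electronic energy between the separate, relaxed molecules of the two sides at ωB97X-D/6-311+G(d,p)//B3LYP-D3(BJ)/def2-SVP in the gas phase.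

Now the shifts of the barrier, in the same order of levels. As to the dispersion term, at B3LYP-D3(BJ)/def2-SVP, in electronic energy, the D3(BJ) dispersion term lowers the barrier, counted from the separated molecules, by 7.9 kcal/mol. Going from B3LYP-D3(BJ)/def2-SVP to B3LYP-D3(BJ)/6-31G(d)//B3LYP-D3(BJ)/def2-SVP, in electronic energy in the gas phase, lowers the barrier, counted from the separated molecules, by 1.9 kcal/mol. Going from B3LYP-D3(BJ)/def2-SVP to M06-2X/6-311+G(d,p)//B3LYP-D3(BJ)/def2-SVP, in electronic energy in the gas phase, raises the barrier, counted from the separated molecules, by 4.4 kcal/mol. Going from B3LYP-D3(BJ)/def2-SVP to ωB97M-V/def2-TZVP//B3LYP-D3(BJ)/def2-SVP, in electronic energy in the gas phase, raises the barrier, counted from the separated molecules, by 3.1 kcal/mol. Going from B3LYP-D3(BJ)/def2-SVP to ωB97X-D/6-311+G(d,p)//B3LYP-D3(BJ)/def2-SVP, in electronic energy in the gas phase, raises the barrier, counted from the separated molecules, by 4.1 kcal/mol.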